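Let us put the step on the board: `OC([C@H]([C@@H](C)CC)[N:4]([C@H](C(NC1CCCCC1)=O)c1ccccc1)CCC[CH2:2][Br:3])=O>>CC[C@@H]([C@H]([N+:4]1([CH2:2]CCC1)[C@H](C(NC1CCCCC1)=O)c1ccccc1)C(=O)O)C.[Br-:3]`. The forecaster thought of charge before anything else: a neutral molecule should become a separated cation and anion, and in the gas phase the molecule itself would have to pay for that separation. In kind, the step is a cyclisation in which an amine displaces bromide from its own chain. Reading the drawing, N4 bears a four-carbon chain that ends in C2, and Br3 sits on C2. N4-C2 forms and C2-Br3 breaks. The ring in the drawn product has five atoms.

The forecaster argued that the tether should bring N4 close to C2 in a nearly collinear approach. Against this, the forecaster judged the lone pair on N4 to be a weaker nucleophile, since both branched substituents should withdraw electron density. The forecaster expected the main relief to come from inside the molecule. The acid hydrogen and the amide hydrogen should both reach the departing bromine in a weak contact, and that contact should strengthen toward the transition state. The forecaster concluded that this help should bring the barrier down from what the charge separation alone would demand. The forecaster also expected a late transition state. C2-Br3 should be clearly stretched, with those contacts on the bromine favouring the stretch. N4-C2 should be fairly advanced, kept close by the tether and by that late character.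

Now we turn to the calculation. The geometries and energies were computed with OrbMol v2, which is a neural network potential. Values are gas-phase electronic energy, measured from the reactant-side minimum.

How high is the climb? We write down a 30.7 kcal/mol barrier. The blind forecast of 22.0 kcal/mol for the barrier lies 8.7 kcal/mol under the calculated value. Across the whole step we have a reaction energy of 0.9 kcal/mol, between the two end minima, with the products still together as an ion pair. The path started from one initial conformer.

Next we look at the two changing bonds. GFN2-xTB supplied the bond orders, of Wiberg's kind. The saddle point carries a bond order of 0.38 for N4-C2 at the saddle and a bond order of 0.48 for C2-Br3.

For the bond to bromine we note C2-Br3 of length 1.95 Å at the reactant end of the path, and beside it C2-Br3 measuring 2.58 Å in the transition state. The guess of 2.55 Å for C2-Br3 is 0.03 Å shorter than the calculated value.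

For the ring bond we write N4-C2 measuring 1.54 Å at the product end, and beside it N4-C2 measuring 2.00 Å at the saddle. The guess of 2.05 Å for N4-C2 is 0.05 Å longer than the calculated value. The potential was trained to match ωB97M-V/def2-TZVPD. The uphill reaction energy belongs to the gas phase. A polar solvent stabilises the ammonium and bromide ions, and there such a ring closure runs downhill.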